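`C[C:4](=O)[O:1]/[CH:5]=[CH:2]\[CH:6]=[N:9]\C1CC1>>C[C:4](=O)[N:9](C1CC1)/[CH:6]=[CH:2]\[CH:5]=[O:1]`

`C[C:4](=O)[O:1]/[CH:5]=[CH:2]\[CH:6]=[N:9]\c1cccc(Cl)c1>>C[C:4](=O)[N:9](c1cccc(Cl)c1)/[CH:6]=[CH:2]\[CH:5]=[O:1]`

One class holds both reactions shown: taken from left to right as drawn, either one is a 1,5-shift of an acyl group from oxygen to nitrogen.

One thing differs between the two structures: the group on N9, which is cyclopropyl in the cyclopropyl member and 3-chlorophenyl in the 3-chlorophenyl member. Cyclopropyl is a three-membered carbon ring; 3-chlorophenyl is a six-membered carbon ring carrying one chlorine.

Left-hand side, same for both members: an open chain. The acetyl carbon C4 is bonded to O1, O1 to C5, C5 doubly to C2, C2 singly to C6, and C6 doubly to N9.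

Right-hand side, again for both: N9 carries C4, C6 and the group, and the chain ends at O1. So the right-hand side has the new bond N9-C4, and O1-C4 is gone. Along the chain, C6-C2 rises to a double bond, C5-O1 rises to a double bond, N9-C6 drops to a single bond, and C2-C5 drops to a single bond.

Where the group sits: directly on N9 on both sides, attached through one ring carbon, so it stands on an atom whose bonds change. On the left N9 has two neighbours, C6 and the group; on the right it has three, with C4 added. In the 3-chlorophenyl member the chlorine stands two ring bonds away from the carbon attached to N9.

For both members the reaction energy is taken between the reactant and the product, each at its lowest located minimum, right-hand side less left-hand side; the structures of reactants and products were optimised once, at B3LYP-D3(BJ)/def2-SVP, and both levels use them; lower means further towards the negative; at 1.0 kcal/mol or less apart, two reaction energies are too close to call; gas phase and electronic energy are common to the four reaction energies.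

The reaction energies at B3LYP/def2-SVP are 1.4 kcal/mol (the cyclopropyl member) and 3.7 kcal/mol (the 3-chlorophenyl member), so that the cyclopropyl member lies 2.3 kcal/mol lower.

The cyclopropyl member has a reaction energy of -3.3 kcal/mol at B3LYP-D3(BJ)/def2-SVP, the 3-chlorophenyl member one of -1.5 kcal/mol: a difference of 1.8 kcal/mol, and the cyclopropyl member lies lower.

The 3-chlorophenyl member's reaction energy less the cyclopropyl member's equals the energy of an exchange on paper, in which the 3-chlorophenyl member's reaction runs forwards and the cyclopropyl member's backwards.

Between B3LYP/def2-SVP and B3LYP-D3(BJ)/def2-SVP the shifts in reaction energy are -4.7 kcal/mol for the cyclopropyl member, -5.2 kcal/mol for the 3-chlorophenyl member; the difference was +2.3 kcal/mol and becomes +1.8 kcal/mol: a change of 0.5 kcal/mol.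

For this class the count runs over 171 pairs, which draw on 150 reactions: by size, reaction energies shift by 2.9 kcal/mol in the median and differences change by 0.6 kcal/mol; eight in ten differences change by no more than 2.2 kcal/mol; of 112 pairs with a lower member at B3LYP/def2-SVP, that member is still the lower at B3LYP-D3(BJ)/def2-SVP in 101, the other one in none, and the call is too close in 11; the pairs counted for the class include this pair.

If a pair is a new one of this class, the difference at B3LYP/def2-SVP serves as the estimate at B3LYP-D3(BJ)/def2-SVP, to within 2.2 kcal/mol eight times out of ten; the lower member stays the lower in 101 of 112 pairs that can be ranked; for a single reaction energy the median shift is 2.9 kcal/mol: at least twice a difference's 0.6 kcal/mol; the counts compare one setting with the other and give no verdict on either level.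

Carried over unchanged, this pair's difference would be off by 0.5 kcal/mol, within the 2.2 kcal/mol allowed; and the cyclopropyl member keeps the lower reaction energy from B3LYP/def2-SVP to B3LYP-D3(BJ)/def2-SVP.

How often such an estimate holds was counted on some computed cases of the class; for further cases it may hold less often.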